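`[CH:2]#[CH:6].c1ccc2c(c1)O[B:9]([Cl:3])O2`

As drawn, the groups on the reacting atoms are few. C2 and C6 are the two carbons of a triple bond, and each bears a single hydrogen. B9 bears the chlorine Cl3 and two oxygens. The step is written as `[CH:2]#[CH:6].c1ccc2c(c1)O[B:9]([Cl:3])O2>>c1ccc2c(c1)O[B:9](/[CH:2]=[CH:6]\[Cl:3])O2`. As drawn, from left to right, this step is a haloboration of an alkyne, boron and the halogen adding to one side over four centres. On the left stand two molecules. The first, `[CH:2]#[CH:6]`, is ethyne. The second, `[Cl:3][B:9]1Oc2ccccc2O1`, is a chloroborane whose two oxygens are each bound to a benzene ring, at adjacent carbons. The boron of that molecule lies in a five-membered ring of boron, two oxygens and two benzene carbons. On the right stands one molecule, `[Cl:3]/[CH:6]=[CH:2]\[B:9]1Oc2ccccc2O1`, a chloroalkene with the boron ring on one alkene carbon and chlorine on the other. Two bonds are new on the product side: C2-B9 and C6-Cl3. One bond is gone: B9-Cl3. Cl3 passes from B9 to C6. C2-C6, a triple bond on the left, is drawn as a double bond on the right. C2 now bears its hydrogen and B9, and C6 bears its hydrogen and Cl3. Across C2-C6 the boron and the chlorine stand cis as drawn, and B9 has C2 in the place that Cl3 held. A reaction energy is the difference between the separate, relaxed molecules of the two sides; electronic energies in the gas phase are used throughout; only the level of the energy changes: the geometries are those of B3LYP-D3(BJ)/def2-SVP. At B3LYP-D3(BJ)/def2-SVP this step's reaction energy is -25.0 kcal/mol; at B3LYP-D3(BJ)/def2-TZVP it is -22.6 kcal/mol, a shift of +2.4 kcal/mol. Within the class, over 62 counted steps, shifts run from +2.4 kcal/mol to +4.0 kcal/mol in eight cases of ten, with a median of +3.1 kcal/mol; this step is among those counted and lies at the lower end of that span. Given a further step of the class, the reaction energy at B3LYP-D3(BJ)/def2-TZVP is estimated as the one at B3LYP-D3(BJ)/def2-SVP plus 3.1 kcal/mol, usually to within 0.9 kcal/mol, as far as that span reaches from the median; that margin is on the change of level alone. This step by the rule: -25.0 kcal/mol plus 3.1 kcal/mol comes to -21.9 kcal/mol; the value computed at B3LYP-D3(BJ)/def2-TZVP is -22.6 kcal/mol, a gap of 0.7 kcal/mol, inside the margin.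

How often such an estimate holds was counted on some computed cases of the class; for further cases it may hold less often.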